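Let us start with the bonds, and you can follow them on `C=[C:9]1[C:3](=O)C[C:4](C)=[C:8]1O>>C=[C:9]=[C:8](O)[C:4]1(C)C[C:3]1=O`. C3-C4 forms. C3-C9 breaks. Those are the two changes that the drawn structures demand outright. What else shifts? C8-C9 rises to a double bond, and C8-C4 drops to a single bond.

Look at what that does to the skeleton. The reactant `C=[C:9]1[C:3](=O)C[C:4](C)=[C:8]1O` is a five-membered carbon ring that carries a ketone at C3, a hydroxyl group on C8, a methyl group on C4 and a methylene group outside the ring on C9. The carbonyl carbon C3 lets go of C9 and attaches to C4. In the product `C=[C:9]=[C:8](O)[C:4]1(C)C[C:3]1=O` you find C3, C4 and the methylene carbon between them as a three-membered ring with the ketone still on C3. C9 now holds two double bonds in a row, one to the outer methylene and one to C8. Which atoms take part at the saddle point? C3, C4, C8 and C9, and there the reacting atoms form a ring of four atoms.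

The saddle point and the minima on both sides of it were optimised at B3LYP-D3(BJ)/def2-SVP; each further level is a single point on those geometries. So you have questions to put. How high is the climb? How much does that value move when the dispersion term is left out, and how much when you change to ωB97M-V/def2-TZVP?

One convention before any value: energies are given in electronic energy at B3LYP-D3(BJ)/def2-SVP in the gas phase, unless something else is named, and a barrier is counted from the minimum at the reactant end of the path.

Take the shifts before the barriers themselves. For the dispersion term, the calculation finds that at B3LYP-D3(BJ)/def2-SVP, in electronic energy, the D3(BJ) dispersion term moves the barrier, counted from the minimum at the reactant end of the path, by 0.5 kcal/mol, which counts as about the same. Then the change of level: going from B3LYP-D3(BJ)/def2-SVP to ωB97M-V/def2-TZVP//B3LYP-D3(BJ)/def2-SVP, in electronic energy in the gas phase, moves the barrier, counted from the minimum at the reactant end of the path, by 0.9 kcal/mol, which counts as about the same.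

Now for the heights. The calculation gives them side by side: on the geometries optimised at B3LYP-D3(BJ)/def2-SVP, the saddle point's and those of the minima on both sides, the barrier in electronic energy above the minimum at the reactant end of the path in the gas phase comes to 90.4 kcal/mol at B3LYP-D3(BJ)/def2-SVP, 89.8 kcal/mol at B3LYP/def2-SVP and 91.3 kcal/mol at ωB97M-V/def2-TZVP.

And where does the path end relative to its start? At the geometry's own level the calculation gives a reaction energy of 65.6 kcal/mol in electronic energy between the minima at the two ends of the path at B3LYP-D3(BJ)/def2-SVP in the gas phase. With the dispersion term left out it gives a reaction energy of 64.7 kcal/mol in electronic energy between the minima at the two ends of the path at B3LYP/def2-SVP//B3LYP-D3(BJ)/def2-SVP in the gas phase. The third level yields a reaction energy of 63.0 kcal/mol in electronic energy between the minima at the two ends of the path at ωB97M-V/def2-TZVP//B3LYP-D3(BJ)/def2-SVP in the gas phase.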